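A: Start from the drawings, the sulfones `COC(=O)[C:2]1=[C:6](OC)[CH2:9][S:4](=O)(=O)[CH2:8]1` and `CO[C:2]1=[C:6](OC)[CH2:9][S:4](=O)(=O)[CH2:8]1`. Both are five-membered cyclic sulfones. S4 is bonded to the methylene carbons C8 and C9, and a double bond joins C2 to C6, with C2 bonded to C8 and C6 bonded to C9. C6 carries a methoxy group in both. C2 carries the one change: a methoxycarbonyl group in the first member, a methoxy group in the second.

B: Where does that change stand relative to the reacting atoms?

A: On a reacting atom. C9-S4 and C8-S4 break, and sulfur dioxide leaves. C2-C6 drops to a single bond, while C2-C8 and C9-C6 each rise to a double bond.

B: What would one expect from the structures alone?

A: The forecaster reasoned that two methoxy groups on one double bond would be unfavourable in the reactant, and that this would ease as the C2-C6 bond lost double-bond character. The forecaster reasoned that the methoxycarbonyl member would be a push-pull alkene, with the methoxy group on C6 feeding the ester. It reasoned that this conjugation would stabilise the reactant and would be largely lost at the transition state. The forecaster expected the methoxy member to have the lower barrier, by a gap tied to that lost stabilisation. What follows is electronic energy at ωB97M-V/def2-TZVP on geometries from B3LYP-D3(BJ)/def2-SVP in the gas phase wherever nothing else is named, with each barrier counted from the reactant at its lowest located minimum. The blind forecast that the methoxy member would have the lower barrier holds: the barrier in electronic energy above the reactant at its lowest located minimum at ωB97M-V/def2-TZVP//B3LYP-D3(BJ)/def2-SVP in the gas phase for the methoxycarbonyl member, 33.6 kcal/mol, is higher than that for the methoxy member, 32.2 kcal/mol. On the size of the gap, the blind forecast of 2.5 kcal/mol for the gap by which the methoxy member would lie below the other, both barriers taken in electronic energy above the reactant at its lowest located minimum at ωB97M-V/def2-TZVP//B3LYP-D3(BJ)/def2-SVP in the gas phase, came out 1.1 kcal/mol too large, which counts as a hit.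

B: And stated from one member to the other?

A: In the calculation, the barrier in electronic energy above the reactant at its lowest located minimum at ωB97M-V/def2-TZVP//B3LYP-D3(BJ)/def2-SVP in the gas phase of the methoxy member lies 1.4 kcal/mol below that of the methoxycarbonyl member.

B: Now the transition states.

A: By bond order is meant the Wiberg bond order in the IAO basis, by charge the IAO charge, at B3LYP-D3(BJ)/def2-SVP. C8 is bonded to C2, which carries the change. The bond to ask about now is C8-S4. C8-S4 at the transition state of the methoxy member, 2.31 Å, is shorter than that bond at the transition state of the methoxycarbonyl member, 2.42 Å. The other breaking bond is C9-S4. C9-S4 at the transition state of the methoxy member, 2.09 Å, is shorter than that bond at the transition state of the methoxycarbonyl member, 2.14 Å.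

B: And each member's two bonds, set against each other?

A: C9-S4 at the transition state of the methoxycarbonyl member, 2.14 Å, is shorter than C8-S4, 2.42 Å, and C8-S4 at the transition state of the methoxy member, 2.31 Å, is longer than C9-S4, 2.09 Å. The transition state is central in both members.

B: Where does the step end?

A: Computed for the whole step, the reaction energy in electronic energy between the separate, relaxed molecules of the two sides at ωB97M-V/def2-TZVP//B3LYP-D3(BJ)/def2-SVP in the gas phase for the methoxycarbonyl member, 16.4 kcal/mol, is higher than that for the methoxy member, 8.8 kcal/mol.

B: And the two barriers at the level of the geometries?

A: The barrier in electronic energy above the reactant at its lowest located minimum at B3LYP-D3(BJ)/def2-SVP in the gas phase for the methoxycarbonyl member, 20.0 kcal/mol, and that for the methoxy member, 19.6 kcal/mol, are about the same.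

B: What charges sit on the reacting atoms at the transition states?

A: Begin with the methylene carbons. The charge on C9 at the transition state of the methoxycarbonyl member, -0.43 e, and that at the transition state of the methoxy member, -0.42 e, are about the same. On the carbon next to the change, the charge on C8 at the transition state of the methoxy member, -0.38 e, is more negative than that at the transition state of the methoxycarbonyl member, -0.27 e. Then the sulfur: the charge on S4 at the transition state of the methoxycarbonyl member, 1.53 e, is more negative than that at the transition state of the methoxy member, 1.58 e.

B: Does the charge on S4 go along with the barrier here?

A: In this pair the lower barrier in electronic energy above the reactant at its lowest located minimum at ωB97M-V/def2-TZVP//B3LYP-D3(BJ)/def2-SVP in the gas phase goes with the more positive charge on S4 at the transition state.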